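Student: What happens to these two molecules, bond by bond, on the way to the ring?

Tutor: Let us take it slowly, and start at the reactant end of the path, with every bond as it is drawn here: `C1CC[CH:8]=[N+:3]([O-:9])C1.C/[CH:7]=[CH:1]\OC(F)(F)F>>C[C@@H:7]1[C@@H:8]2CCCC[N:3]2[O:9][C@@H:1]1OC(F)(F)F`. The step drawn here, read from left to right, is a 1,3-dipolar cycloaddition of a nitrone to an alkene.

Look at each partner in turn. The one on the left is `[O-:9][N+:3]1=[CH:8]CCCC1`, a six-membered ring made of five carbons and N3. C8 is one of those carbons and carries one hydrogen, and C8-N3 is a double bond. N3 bears a positive formal charge, and O9, attached to N3, bears a negative one. The other partner is `C/[CH:7]=[CH:1]\OC(F)(F)F`, with C7-C1 as its double bond. C7 carries a methyl group, and C1 carries an oxygen that holds a trifluoromethyl group.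

Now read across the arrow. Two bonds form, C8-C7 and O9-C1. C8-N3 drops to a single bond, and C7-C1 drops to a single bond as well. N3 and O9 carry no formal charge in the product. The drawn product holds a new five-membered ring fused to the old six-membered ring. Walk around that new ring and you pass N3, O9, C1, C7 and C8. The transition state on this path is the endo one, with methyl as the reference group.

To follow the path, we need two conventions. Unless the sentence names something else, read every energy as electronic energy at B3LYP-D3(BJ)/def2-SVP in the gas phase and every barrier as measured from the complex of the two partners. Also, bond orders are Wiberg bond orders in the IAO basis.

Where does the transition state lie? The transition state comes at 47% of the stretch of the path in which the bonds change. Now look at C8-C7 and O9-C1 at that spot: once 47% of the stretch of the path in which the bonds change lies behind, the electronic energy at B3LYP-D3(BJ)/def2-SVP in the gas phase has come to 21.9 kcal/mol above the complex of the two partners; C8-C7 measures 2.21 Å (bond order 0.39), O9-C1 measures 2.04 Å (0.36).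

How high is the barrier? In the calculation it is a barrier that comes to 21.9 kcal/mol above the complex of the two partners, in electronic energy at B3LYP-D3(BJ)/def2-SVP in the gas phase. Beside it stands a barrier that comes to 24.4 kcal/mol above the complex of the two partners, in electronic energy at ωB97M-V/def2-TZVP//B3LYP-D3(BJ)/def2-SVP in the gas phase.

Is this transition state early or late? Early or late is judged here by the bond orders: on average the two forming bonds have come 37% of their way at the transition state (early under 40%, late over 60%), which makes it early; the place on the way, in per cent of the stretch, is a second measure. The path has a single stage.

Now go to the other side of the saddle point, and check C8-C7 and O9-C1 once again: once 99% of the stretch of the path in which the bonds change lies behind, the electronic energy at B3LYP-D3(BJ)/def2-SVP in the gas phase has come to 13.0 kcal/mol below the complex of the two partners; C8-C7 measures 1.65 Å (bond order 0.93), O9-C1 measures 1.44 Å (0.97). The point at 99% of that stretch is not the path's end: its energy stands 8.0 kcal/mol above the minimum at the product end of the path. The calculation gives a -21.0 kcal/mol reaction energy between the minima at the two ends of the path, in electronic energy at B3LYP-D3(BJ)/def2-SVP in the gas phase.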